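Start with the groups on the reacting atoms in `C/[N+:1]([CH2-:8])=[CH:4]\[C:7](C)=O.CC[C:6]#[CH:5]>>CC[C:6]1=[CH:5][CH2:8][N:1](C)[C@H:4]1[C:7](C)=O`. As drawn, from left to right, this step is a 1,3-dipolar cycloaddition of an azomethine ylide to an alkyne.

What does the ylide carry? Its nitrogen, N1, bears a methyl group and a formal positive charge. C8 is a methylene end with a formal negative charge, joined to N1 by a single bond. C4 is joined to N1 by a double bond, and it carries one hydrogen and an acetyl group, whose carbonyl carbon is C7. And the alkyne? It is a terminal alkyne: C5 is the end carbon with its hydrogen, and C6 carries the ethyl group.

Which bonds are new? C4-C6 forms, joining the acetyl-bearing carbon to the ethyl-bearing alkyne carbon. C8-C5 forms, joining the methylene end to the terminal alkyne carbon. C6-C5 is triple in the alkyne and double in the product, and the double bond between the nitrogen and the acetyl-bearing carbon is single there. What do you get? A five-membered ring containing the nitrogen, with both formal charges gone, and C4 is now a stereocentre.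

Both barriers count from the separated molecules, at B3LYP-D3(BJ)/def2-SVP, with geometries and harmonic frequencies of that level, as ideal gases at 298.15 K and 1 atm each; in this class two molecules meet at the saddle point. Three terms lead from the electronic barrier to the free energy of activation: zero-point energy, thermal enthalpy, and minus the temperature times the entropy, each as a change. A barrier of 15.5 kcal/mol in free energy stands beside this step's electronic barrier of 2.1 kcal/mol: the correction is +13.4 kcal/mol. +12.6 kcal/mol is the entropy term by itself: where two molecules moved and turned freely, one unit does so at the saddle point, and the rest has become vibration. 209 steps of the class are counted: their median correction is +13.2 kcal/mol, and four of five run from +11.9 kcal/mol to +15.4 kcal/mol; this step's correction lies inside that range. To estimate a further step of this class, add 13.2 kcal/mol to its electronic barrier and expect to be within 2.2 kcal/mol, as for at least four in five counted steps. Here: 15.3 kcal/mol by the sum, 15.5 kcal/mol by the calculation: 0.2 kcal/mol apart, inside the margin.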